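Two bonds have to be made in `[N-:5]=[N+:8]=[O:4].C=CCOC(=O)[CH:6]=[CH2:3]>>C=CCOC(=O)[C@@H:6]1[O:4][N:8]=[N:5][CH2:3]1`: O4-C6 and N5-C3. The step drawn here, read from left to right, is a 1,3-dipolar cycloaddition of nitrous oxide to an alkene. What are the two molecules? One is nitrous oxide, `[N-:5]=[N+:8]=[O:4]`, a chain of three atoms with N8 in the middle, a formal plus charge on N8 and a formal minus charge on N5. Its partner, `C=CCOC(=O)[CH:6]=[CH2:3]`, is an ester whose acid part ends in the double bond C6-C3 and whose ester oxygen carries an allyl group. What sits at the reacting carbons? C6 bears the ester carbonyl and one hydrogen; C3 is a methylene end with two hydrogens. And what has to be broken? As drawn, no bond breaks outright: O4-N8 drops to a single bond, and C6-C3 drops to a single bond. In the product, `C=CCOC(=O)[C@H:6]1[CH2:3][N:5]=[N:8][O:4]1`, you find a new five-membered ring of C6, O4, N8, N5 and C3, with the formal charges gone. C6 is now a stereocentre bearing O4, the ester group and its hydrogen; C3 bears N5 and its two hydrogens. On geometries from B3LYP-D3(BJ)/def2-SVP throughout: electronic energies in the gas phase, with barriers from the separated molecules. 27.1 kcal/mol at B3LYP/def2-SVP, 22.2 kcal/mol at B3LYP-D3(BJ)/def2-SVP: this step's barrier moves by -4.9 kcal/mol between the two. Among the 79 steps of its class computed alike the median move is -5.7 kcal/mol; between -6.5 kcal/mol and -4.7 kcal/mol lie eight of ten: this step lies inside that span. The barrier at B3LYP/def2-SVP with the class's median added came within 1.0 kcal/mol of the barrier at B3LYP-D3(BJ)/def2-SVP in eight of ten or more of these steps: allow for as much on a next step of the class. Taken as it is, this step's barrier at B3LYP/def2-SVP misses the one at B3LYP-D3(BJ)/def2-SVP by 4.9 kcal/mol; adding the median gives 21.4 kcal/mol and leaves 0.8 kcal/mol: within the allowance. This step is itself among the 79 steps counted.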